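`C[N+:9](=[CH2:4])[N-:3]C(=O)C(F)(F)F.Fc1cccc([C:5]#[CH:8])c1>>C[N:9]1[CH2:4][CH:8]=[C:5](c2cccc(F)c2)[N:3]1C(=O)C(F)(F)F`

`C[N+:9](=[CH2:4])[N-:3]C(=O)C(F)(F)F.N#CC[C:5]#[CH:8]>>C[N:9]1[CH2:4][CH:8]=[C:5](CC#N)[N:3]1C(=O)C(F)(F)F`

One class holds both reactions shown: taken from left to right as drawn, either one is a 1,3-dipolar cycloaddition of an azomethine imine to an alkyne.

The single change between the two structures lies on the alkyne: the 3-fluorophenyl member carries a 3-fluorophenyl group on C5, and the cyanomethyl member carries a cyanomethyl group there. The left-hand side of each reaction holds two molecules. One is the azomethine imine, shared by both members: N9 bears a methyl group and a formal positive charge and is doubly bonded to the methylene carbon C4, while N3, bonded to N9, bears a trifluoroacetyl group and a formal negative charge. The other is a terminal alkyne, with the hydrogen on C8 and the varied group on C5. The right-hand side of each reaction holds one neutral molecule. Two bonds are new there: C4-C8 forms and N3-C5 forms. C4-N9 drops to a single bond, and C8-C5, a triple bond on the left, is drawn as a double bond on the right. No pair of bonded atoms is separated. Each product contains a five-membered ring with two adjacent nitrogen atoms. The varied group stands directly on C5, an atom whose bonds change: on an alkyne carbon on the left, on a ring carbon bonded to N3 on the right. In the 3-fluorophenyl member, an aromatic ring carbon is bonded to C5, and the fluorine stands meta to that bond. In the cyanomethyl member, a methylene carbon is bonded to C5, and the cyano group stands on that methylene carbon, one atom removed from C5.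

Two reaction energies within 1.0 kcal/mol of each other are too close to call; otherwise the more negative one is named as the lower; right-hand side less left-hand side, taken between the separate, relaxed molecules of the two sides: that is either member's reaction energy; structures are not part of the comparison: reactants and products are the gas-phase ones in both media; only the medium changes; the reaction energies stay electronic and at B3LYP-D3(BJ)/def2-SVP.

In the gas phase the reaction energy of the 3-fluorophenyl member is -59.7 kcal/mol and that of the cyanomethyl member -63.9 kcal/mol: a difference of 4.2 kcal/mol, and the cyanomethyl member lies lower.

The 3-fluorophenyl member has a reaction energy of -56.7 kcal/mol in a conductor-like polarizable continuum model of toluene, the cyanomethyl member one of -60.3 kcal/mol: the cyanomethyl member is lower in reaction energy by 3.6 kcal/mol.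

The difference, the cyanomethyl member's reaction energy less the 3-fluorophenyl member's, is what a formal exchange would cost or give: the cyanomethyl member's reaction forwards together with the 3-fluorophenyl member's backwards.

Between the gas phase and the conductor-like model of toluene the shifts in reaction energy are +3.0 kcal/mol for the 3-fluorophenyl member, +3.6 kcal/mol for the cyanomethyl member: the difference goes from -4.2 kcal/mol to -3.6 kcal/mol, a change of 0.6 kcal/mol.

From 257 reactions of this class 263 pairs were formed and counted: a reaction energy shifts by 3.1 kcal/mol in the median, a difference by 0.3 kcal/mol (sizes only); eight in ten differences change by 0.7 kcal/mol at most; a lower member is named in the gas phase in 197 pairs; in the conductor-like model of toluene that member stays lower in 191, gives way in none, and the call is too close in 6; this pair was itself counted for the class.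

For a pair of the class that was not counted, take the difference as it stands in the gas phase and use that value in the conductor-like model of toluene: eight pairs out of ten stay within 0.7 kcal/mol; the lower member stays the lower in 191 of 197 pairs that can be ranked; for a single reaction energy the median shift is 3.1 kcal/mol: at least twice a difference's 0.3 kcal/mol; the accuracy of the continuum model is not what these counts test.

This pair's own difference changes by 0.6 kcal/mol between the two settings, within the rule's 0.7 kcal/mol; in the gas phase as in the conductor-like model of toluene, the lower reaction energy belongs to the cyanomethyl member.

How often such an estimate holds was counted on some computed cases of the class; for further cases it may hold less often.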